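The question is how high the barrier of the step `C[c:6]1oc(=O)[cH:9][cH:2][cH:8]1.CS[C:7]#[CH:5]>>CS[C:7]1=[CH:5][C@H:9]2C(=O)O[C@:6]1(C)[CH:8]=[CH:2]2` is, and on what that number depends.

C6 of the ring `C[c:6]1[cH:8][cH:2][cH:9]c(=O)o1` carries a methyl group and is bonded to the ring oxygen. C9 bears a hydrogen and stands next to the ring carbonyl carbon, and C2 and C8 lie between C9 and C6. In `[CH:5]#[C:7]SC`, C7 carries the methylthio group and C5 is the terminal carbon with its hydrogen. Two bonds form, C9-C5 and C6-C7. C2-C8 rises to a double bond. C9-C2 drops to a single bond, and so does C8-C6. C5-C7 is a triple bond on the left and a double bond on the right. As drawn, from left to right, this step is a Diels-Alder reaction of a 2-pyrone with an alkyne.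

From the structures one would expect the pyrone to serve as an electron-poor diene with its ends at C6 and C9. The forecaster reasoned that the ring would give up delocalisation as it puckered, and that this loss would raise the barrier. The sulfur lone pair should push density onto C5 and help the attack on the ring. The methyl group on C6 was thought to offset that help slightly. Bending the linear alkyne should cost energy as well. The forecaster argued that two sigma bonds would replace two pi bonds. It reasoned that a rigid bicyclic product and the lost ring delocalisation would hold the energy release back.

The answer needs a convention for its energies. Energies are given in electronic energy at ωB97M-V/def2-TZVP//B3LYP-D3(BJ)/def2-SVP in the gas phase, unless something else is named, and a barrier is counted from the separated molecules. The calculation gives a barrier in electronic energy above the separated molecules at ωB97M-V/def2-TZVP//B3LYP-D3(BJ)/def2-SVP in the gas phase that comes to 21.6 kcal/mol. The blind forecast of 27.0 kcal/mol for the barrier in electronic energy above the separated molecules at ωB97M-V/def2-TZVP//B3LYP-D3(BJ)/def2-SVP in the gas phase came out 5.4 kcal/mol too high.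

The second starting point is the complex of the two partners. There the calculation shows a barrier in electronic energy above the complex of the two partners at ωB97M-V/def2-TZVP//B3LYP-D3(BJ)/def2-SVP in the gas phase that comes to 27.2 kcal/mol. Counted from the complex of the two partners the barrier in electronic energy at B3LYP-D3(BJ)/def2-SVP in the gas phase is 7.0 kcal/mol higher than counted from the separated molecules. Keep basis-set superposition in mind: with a double-zeta basis, partners that sit close use each other's basis functions, so the complex and the saddle point both come out a few kcal/mol too low relative to the separated molecules.

The next variable is the method applied to the same structures. With the level as the variable, with the saddle point and the minima on both sides kept as optimised at B3LYP-D3(BJ)/def2-SVP, the barrier in electronic energy above the separated molecules in the gas phase comes to 16.9 kcal/mol at B3LYP-D3(BJ)/def2-SVP, 20.2 kcal/mol at B3LYP-D3(BJ)/def2-TZVP, 21.9 kcal/mol at M06-2X/def2-TZVP, 24.7 kcal/mol at ωB97X-D/def2-TZVP and 21.6 kcal/mol at ωB97M-V/def2-TZVP. Set against the geometry's own level, in electronic energy in the gas phase, the change from B3LYP-D3(BJ)/def2-SVP to B3LYP-D3(BJ)/def2-TZVP//B3LYP-D3(BJ)/def2-SVP raises the barrier, counted from the separated molecules, by 3.3 kcal/mol. Likewise, in electronic energy in the gas phase, the change from B3LYP-D3(BJ)/def2-SVP to M06-2X/def2-TZVP//B3LYP-D3(BJ)/def2-SVP raises the barrier, counted from the separated molecules, by 5.0 kcal/mol. Finally, in electronic energy in the gas phase, the change from B3LYP-D3(BJ)/def2-SVP to ωB97X-D/def2-TZVP//B3LYP-D3(BJ)/def2-SVP raises the barrier, counted from the separated molecules, by 7.8 kcal/mol.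

The step ends in a reaction energy in electronic energy between the minima at the two ends of the path at ωB97M-V/def2-TZVP//B3LYP-D3(BJ)/def2-SVP in the gas phase that comes to -34.0 kcal/mol. The same pair of minima shows a reaction energy in electronic energy between the minima at the two ends of the path at B3LYP-D3(BJ)/def2-SVP in the gas phase that comes to -30.4 kcal/mol. The separate molecules show a reaction energy in electronic energy between the separate, relaxed molecules of the two sides at ωB97M-V/def2-TZVP//B3LYP-D3(BJ)/def2-SVP in the gas phase that comes to -39.5 kcal/mol. The blind forecast of -24.0 kcal/mol for the reaction energy in electronic energy between the separate, relaxed molecules of the two sides at ωB97M-V/def2-TZVP//B3LYP-D3(BJ)/def2-SVP in the gas phase came out 15.5 kcal/mol too high.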